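`Cl[C:6]#[N+:2][O-:9].CO/[CH:4]=[CH:8]\C`

Take nothing on trust here; begin with what the drawing shows. The bonds change within a ring of five atoms: C6, N2 and O9 from `Cl[C:6]#[N+:2][O-:9]`, and C4 and C8 from `CO/[CH:4]=[CH:8]\C`. In the three-atom partner, C6 carries a chlorine and is drawn with a triple bond to N2, which bears a formal positive charge; O9, attached to N2, bears the formal negative charge. In the alkene, C4 carries the methoxy group and C8 carries a methyl group. The product `CO[C@H:4]1[C:6](Cl)=[N:2][O:9][C@H:8]1C` is a ring of five members in which C4 is attached to C6 and C8 to O9.

What must happen, then, is plain from the two drawings. C6-C4 forms. O9-C8 forms. C6-N2 drops to a double bond, and C4-C8 drops to a single bond. The bookkeeping is complete, but it leaves every question of substance open. Do the two new bonds change together or one after the other? Where on the path does the transition state lie? How high is it? And where do the atoms stand when the ring is all but closed?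

Before any bond order is quoted, its meaning has to be fixed: bond orders are Wiberg bond orders in the IAO basis and charges are IAO charges. Energies call for the same caution. Let it be said once that energies are given in electronic energy at B3LYP-D3(BJ)/def2-SVP in the gas phase, unless something else is named, and a barrier is counted from the complex of the two partners.

The question of sequence comes up at once. Does the ring close by both bonds at a time, or by one and then the other? According to the calculation, along the path C6-C4 and O9-C8 change together. A sceptic then asks whether the route holds any resting place between the ends; as computed, the path has a single stage.

Now to the top of the climb. What needs to be known there is how long the two new contacts are, what bond order each has, and what the energy is. The optimised saddle point supplies all three: 28% into the stretch of the path in which the bonds change, the electronic energy at B3LYP-D3(BJ)/def2-SVP in the gas phase stands at 11.9 kcal/mol above the complex of the two partners; C6-C4 is 2.37 Å long (bond order 0.23), O9-C8 is 2.35 Å long (0.20). As for its character, judged by how far the bond changes have come, the transition state is early.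

One number for a height is one model's opinion, and it is worth asking what a second treatment makes of the same geometry. The path's own top amounts to a barrier of 11.9 kcal/mol in electronic energy above the complex of the two partners at B3LYP-D3(BJ)/def2-SVP in the gas phase. The second treatment returns a barrier of 16.4 kcal/mol in electronic energy above the complex of the two partners at ωB97M-V/def2-TZVP//B3LYP-D3(BJ)/def2-SVP in the gas phase.

Beyond the saddle point the thing to watch is again the pair of contacts that close the ring, C6 to C4 and O9 to C8, along with the energy. What lengths and bond orders do they show close to the product end of the stretch? There, 96% into the stretch of the path in which the bonds change, the electronic energy at B3LYP-D3(BJ)/def2-SVP in the gas phase stands at 32.9 kcal/mol below the complex of the two partners; C6-C4 is 1.66 Å long (bond order 0.90), O9-C8 is 1.59 Å long (0.84).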